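Question: what barrier does the step `[CH:2]#[N+:4][CH2-:1].C/[N:8]=[CH:5]/CC(F)(F)F>>C[N:8]1[CH2:1][N:4]=[CH:2][C@@H:5]1CC(F)(F)F` have in two kinds of calculation, where does it stand among its class, and what does that say for a next step of the class? In `[CH:2]#[N+:4][CH2-:1]`, C1 is a methylene end with a formal negative charge, bonded to N4, which carries a formal positive charge and a triple bond to C2, and C2 bears one hydrogen. In `C/[N:8]=[CH:5]/CC(F)(F)F`, N8 bears a methyl group and a double bond to C5, and C5 bears one hydrogen and a methylene that carries a trifluoromethyl group. As drawn, from left to right, this step is a 1,3-dipolar cycloaddition of a nitrile ylide to an imine. Two bonds form, C2-C5 and C1-N8, and C5-N8 drops to a single bond. The product `C[N:8]1[CH2:1][N:4]=[CH:2][C@@H:5]1CC(F)(F)F` is a five-membered ring with no formal charges, closed by these two new bonds. In it, C1 is a methylene between N4 and N8, C2 bears one hydrogen and a double bond to N4, and C5 is a stereocentre that bears one hydrogen and the trifluoroethyl side chain. Electronic energies in the gas phase, barriers from the separated molecules; both levels on geometries from B3LYP-D3(BJ)/def2-SVP. 6.4 kcal/mol at M06-2X/def2-TZVP, 6.3 kcal/mol at ωB97M-V/def2-TZVP: this step's barrier moves by -0.1 kcal/mol between the two. Its class, 31 steps computed alike, has a median of -0.4 kcal/mol for that change, with eight of ten from -0.6 kcal/mol to -0.1 kcal/mol: this step lies at the upper edge of that span. The barrier at ωB97M-V/def2-TZVP of a next step computed alike is estimated by its barrier at M06-2X/def2-TZVP with the class's median added, give or take 0.3 kcal/mol: for eight of ten or more of the counted steps the allowance was enough. Taken as it is, this step's barrier at M06-2X/def2-TZVP misses the one at ωB97M-V/def2-TZVP by 0.1 kcal/mol; the sum comes to 6.0 kcal/mol with the median, 0.3 kcal/mol away: within the allowance; on this step the median added makes the miss larger, not smaller. This step belongs to the 31 steps counted.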